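How far along its path does the saddle point of this step lie, and where does that place the step among the others of its class?

Begin at the reactant end of the path, before any bond has started to change, where two separate molecules stand. The step as drawn is `Clc1ccccc1[C:6]#[N+:4][O-:7].C[C:5](F)=[CH2:1]>>C[C@@:5]1(F)[C:6](c2ccccc2Cl)=[N:4][O:7][CH2:1]1`. The step drawn here, read from left to right, is a 1,3-dipolar cycloaddition of a nitrile oxide to an alkene.

One molecule, `[O-:7][N+:4]#[C:6]c1ccccc1Cl`, is the nitrile oxide. Its reacting chain of three atoms runs from C6 through N4 to O7. C6 is triply bonded to N4, N4 carries a formal positive charge, and O7, singly bonded to N4, carries a formal negative charge and ends the chain. The other molecule, `[CH2:1]=[C:5](C)F`, is the alkene, with its double bond between C5 and C1.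

The groups at these atoms are few. C6 bears a chlorophenyl group, whose chlorine stands on the ring carbon next to the one attached to C6. N4 and O7 bear no further group. C5 bears a fluorine atom and a methyl group, and it carries no hydrogen. C1 is a methylene end, with two hydrogens and no other group.

Two bonds form. The new bond C6-C5 joins the carbon of the nitrile oxide to the carbon bearing fluorine and methyl, and the new bond O7-C1 joins the oxygen to the methylene end. C6-N4 drops from a triple to a double bond, and C5-C1 drops to a single bond. O7-N4 is drawn as a single bond on both sides. The formal charges on N4 and O7 are absent from the drawn product.

The product, `C[C@:5]1(F)[CH2:1][O:7][N:4]=[C:6]1c1ccccc1Cl`, holds a ring of five atoms, read round as C5, C6, N4, O7, C1 and back to C5. In it, C5 keeps its fluorine and its methyl group and is bonded to four different neighbours, and it is drawn with one configuration. C6 keeps the chlorophenyl group and is double-bonded to N4.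

At the saddle point, the reacting atoms C6, N4, O7, C1 and C5 form a ring of five atoms.

A bond's progress is the share made of its change in Wiberg bond order from end to end of the path; the energies, electronic, in the gas phase, at B3LYP-D3(BJ)/def2-SVP, count from the complex of the two partners. 21.1 kcal/mol is the barrier, -30.1 kcal/mol the reaction energy. The saddle point in numbers: C6-C5 2.17 Å (bond order 0.31) and O7-C1 2.24 Å (bond order 0.27). The 1,461 steps of its class, computed alike, have a median of 26% for how far the two forming bonds have come at the saddle point, and eight of ten lie between 21% and 31%; here it is 31% on the mean: this step lies at the upper edge of that span, within a point of its end. Up to a reaction energy of -34.6 kcal/mol, their median, these steps make up the more downhill half, with saddle points at a median of 24%; the other half at 29%: in this class the bonds have come less far at the saddle points of the more downhill steps; this step is of the less downhill half. Three classes computed alike, in the order of their median reaction energies, each with that median and with the median of how far the bonds have come at its saddle points: this step's own class, 1,461 steps: -34.6 kcal/mol, 26%; 32 steps of the kind a cycloreversion of a primary ozonide to a carbonyl oxide and a carbonyl compound: -10.1 kcal/mol, 54%; 42 steps of the kind a Chugaev elimination: +2.6 kcal/mol, 45%. In this step's class the bonds have come within 5 points of the class's median in eight of ten or more of the steps: so much to allow for on a next step of the class; less far the more downhill that next step is. On the same geometries the more reliable ωB97M-V/def2-TZVP gives this step a reaction energy of -39.1 kcal/mol. At ωB97M-V/def2-TZVP the median reaction energy for this step's class would be about -45 kcal/mol in place of -34.6 kcal/mol.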